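Look at the two molecules as drawn on the board, `C[C:6](=[O:9])[N:3](C)[SiH2:1]C(F)(F)F` and `C[C:6](=[O:9])[N:3](C)[SiH2:1]CC#N`. The nitrogen N3 carries a methyl group and a silyl group, and it is bonded to C6, which carries a methyl group and the doubly bonded O9. Si1 holds two hydrogens, N3 and one other group: trifluoromethyl in one member, cyanomethyl in the other. What happens in the step? The silicon moves from nitrogen to oxygen, as you see in `C[C:6](=[O:9])[N:3](C)[SiH2:1]C(F)(F)F>>C/[C:6]([O:9][SiH2:1]C(F)(F)F)=[N:3]\C`. Si1-O9 forms, Si1-N3 breaks, N3-C6 rises to a double bond and C6-O9 drops to a single bond. Now, where is the change you are studying? The varied group sits directly on Si1, the atom that gains one bond and loses another.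

So you have three questions. What does the swap do to the barrier, what do you find at each transition state, and where does the step end?

Start with the energies, and with their convention: the level is ωB97M-V/def2-TZVP//B3LYP-D3(BJ)/def2-SVP in the gas phase and the energies are given in electronic energy, unless something else is named; a barrier is counted from the reactant at its lowest located minimum. In the calculation, from the trifluoromethyl member to the cyanomethyl member the barrier in electronic energy above the reactant at its lowest located minimum at ωB97M-V/def2-TZVP//B3LYP-D3(BJ)/def2-SVP in the gas phase goes up by 3.0 kcal/mol, from 6.7 kcal/mol to 9.7 kcal/mol.

Now go to the transition states, and fix your terms: the bond orders are of Wiberg's kind, in the IAO basis and the charges are IAO charges, at B3LYP-D3(BJ)/def2-SVP. Which bond do you take up next? Si1 carries the varied group, and its bond to N3 is there from the start. How far has Si1-N3 come? The share of its change in bond order that Si1-N3 has made at the transition state of the trifluoromethyl member, 55%, is larger than that at the transition state of the cyanomethyl member, 49%.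

What about the new bond, Si1-O9, and the atoms at its ends and at the other end of the breaking bond? The calculation finds that the two members are about the same in the share of its change in bond order that Si1-O9 has made, the charge on N3 and the charge on O9, all at the transition state.

Within the cyanomethyl member, how do the two bonds to silicon stand? Si1-O9 is further along than Si1-N3 at the transition state of the cyanomethyl member.

That leaves the atom that carries the group. What charge sits on Si1? The charge on Si1 at the transition state of the trifluoromethyl member, 0.91 e, is more negative than that at the transition state of the cyanomethyl member, 0.95 e.

Where does the step end? The reaction energy in electronic energy between the separate, relaxed molecules of the two sides at ωB97M-V/def2-TZVP//B3LYP-D3(BJ)/def2-SVP in the gas phase for the trifluoromethyl member, 4.3 kcal/mol, and that for the cyanomethyl member, 4.7 kcal/mol, are about the same.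

One more comparison of the two barriers closes the case: the barrier in electronic energy above the reactant at its lowest located minimum at B3LYP-D3(BJ)/def2-SVP in the gas phase for the cyanomethyl member, 12.2 kcal/mol, is higher than that for the trifluoromethyl member, 9.1 kcal/mol.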